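`CN(C)C[C@H]1CCOc2ccc(Cl)cc2[C:6]1=[O:4].[RuH:5]<-1<-2<-3<-4<-5<-6(<-[cH]7[cH]1[cH]5[cH]4[cH]2[cH]73)[N](CC[NH2:3]6)S(c1ccc(C)cc1)(=O)=O`

You asked what this step does, and I start with what stays the same on both sides. The chlorinated benzene ring keeps its fused oxygen-containing ring, the dimethylaminomethyl group stays on the ring carbon bonded to C6, and the sulfonyl group stays on its nitrogen. Ru5 stays bonded to N3 and to the sulfonylated nitrogen, and the ring on the metal stays in place.

Here is the step. `CN(C)C[C@H]1CCOc2ccc(Cl)cc2[C:6]1=[O:4].[RuH:5]<-1<-2<-3<-4<-5<-6(<-[cH]7[cH]1[cH]5[cH]4[cH]2[cH]73)[N](CC[NH2:3]6)S(c1ccc(C)cc1)(=O)=O>>CN(C)C[C@H]1CCOc2ccc(Cl)cc2[C@@H:6]1[OH:4].[Ru:5]<-1<-2<-3<-4<-56(<-[cH]7[cH]5[cH]4[cH]3[cH]2[cH]71)[N](CC[NH:3]6)S(c1ccc(cc1)C)(=O)=O`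

The energies and geometries were computed with OrbMol v2 (a neural network potential).

Read the start with me. Ru5 holds H5 and N3, N3 holds H3, and C6 carries O4 as a ketone, with C6 bonded to the chlorinated ring and to the ring carbon bearing the amine group. The ligands on Ru5 at the start include benzene and a tosylated ethylenediamine. Which atoms travel, and between which partners?

As drawn, the step is a transfer of two hydrogens, one from ruthenium and one from nitrogen, to a carbonyl group.

By the drawing, C6-H5 and O4-H3 form while Ru5-H5 and N3-H3 break. At the end, C6 is a new stereocentre beside the old one.

The drawing leaves some matters open. Do the ruthenium compound and the ketone stay together as partners? The two drawn molecules form a single complex at the start and at the end. How do they meet? In the arrangement computed, the aromatic ring on C6 faces the ring ligand of Ru5. Does H5 go ahead and leave a stopping place before H3 follows? The path runs through to the alcohol, and it is less sure that no ion pair, with the hydride alone moved, lies on the way behind a saddle point of its own.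

Now the shape along the path. No bond lengths are given for the start and the end, as too few were checked. Follow H5 along its way between the metal and the carbon. Ru5-H5 stands at 1.94 Å at the saddle point, and C6-H5 is 1.25 Å at the transition state. The angle Ru5-H5-C6 is 144° in the transition state. Then follow H3 between the nitrogen and the oxygen. N3-H3 measures 1.17 Å in the transition structure, and O4-H3 measures 1.33 Å in the transition state. At the transition state the angle N3-H3-O4 comes to 168°. Look also at the atoms that hand over and receive. At the transition state Ru5-N3 stands at 2.09 Å, and O4-C6 is 1.32 Å in the transition structure. How far along are the travellers at the top of the path? At the transition state the hydride lies nearer to carbon than to the metal but still bridges both, and the proton is on the move.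

Next come the energies.

OrbMol v2 imitates ωB97M-V/def2-TZVPD, and a small network taught at this level on like steps corrected its electronic energies.

Zero-point energy is missing from the electronic energies, and a hydrogen moves in this step. What does the climb cost?

Barriers count from the starting minimum, as gas-phase electronic energy.

This step has a 22.2 kcal/mol barrier.

The barrier counts from a single conformer and arrangement of the partners, and a lower one is not ruled out.

Counted from the start, the final form is 7.6 kcal/mol higher, and this step has a barrier of 14.6 kcal/mol for the way back.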